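`CC[N:9]=[N+:5]=[N-:7].COC(=O)C[C:1]#[CH:2]`

One position changes across this series: the group on N9 of the azide. Six groups are tried there, ethyl, vinyl, methoxymethyl, isopropyl, allyl and cyanomethyl, and the partner each time is the alkyne `C#CCC(=O)OC`. With the ethyl group, the reaction is drawn as `CC[N:9]=[N+:5]=[N-:7].COC(=O)C[C:1]#[CH:2]>>CC[n:9]1[n:5][n:7][c:1](CC(=O)OC)[cH:2]1`.

What do all six members share? In the azide as drawn, N9 is double-bonded to N5, and N5 is double-bonded to N7. In the alkyne, a triple bond joins C1 and C2. C2 bears a hydrogen, and C1 bears a methylene group that leads to the ester. Two bonds form, N9-C2 and N7-C1. The three nitrogens and the two alkyne carbons end up in a ring of five atoms, as in `CC[n:9]1[cH:2][c:1](CC(=O)OC)[n:7][n:5]1`. In that ring, C2 keeps its hydrogen and stands between N9 and C1, and the ester chain stays on C1.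

Where does the difference between the members sit? The varied group is bonded directly to N9, one of the atoms that take up a new bond. Its first carbon can be grouped by what is drawn on it. The azides `CC[N:9]=[N+:5]=[N-:7]`, `COC[N:9]=[N+:5]=[N-:7]`, `C=CC[N:9]=[N+:5]=[N-:7]` and `N#CC[N:9]=[N+:5]=[N-:7]` all place a methylene carbon on N9, with a methyl, methoxy, vinyl or cyano group behind it. The azide `CC(C)N=[N+]=[N-]` places there a carbon with two methyl groups, and `C=CN=[N+]=[N-]` a carbon that belongs to a carbon-carbon double bond.

How high is the barrier to closing the ring, and how does it vary among these groups? What follows is electronic energy at ωB97M-V/def2-TZVP on geometries from B3LYP-D3(BJ)/def2-SVP in the gas phase, with each barrier counted from the separated molecules, wherever nothing else is named. The lowest barrier in electronic energy above the separated molecules at ωB97M-V/def2-TZVP//B3LYP-D3(BJ)/def2-SVP in the gas phase in the series is 18.0 kcal/mol, for the methoxymethyl member. Setting the ethyl group beside the vinyl group, the barrier in electronic energy above the separated molecules at ωB97M-V/def2-TZVP//B3LYP-D3(BJ)/def2-SVP in the gas phase for the vinyl member, 20.4 kcal/mol, is higher than that for the ethyl member, 19.3 kcal/mol. For another pair, the barrier in electronic energy above the separated molecules at ωB97M-V/def2-TZVP//B3LYP-D3(BJ)/def2-SVP in the gas phase for the isopropyl member, 19.5 kcal/mol, and that for the allyl member, 19.4 kcal/mol, are about the same. The cyanomethyl azide has a barrier for the cyanomethyl member of 19.1 kcal/mol in electronic energy above the separated molecules at ωB97M-V/def2-TZVP//B3LYP-D3(BJ)/def2-SVP in the gas phase. The six barriers cover a range of 2.4 kcal/mol between the lowest and the highest value of the barrier in electronic energy above the separated molecules at ωB97M-V/def2-TZVP//B3LYP-D3(BJ)/def2-SVP in the gas phase in the series.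

Does the reaction energy change from member to member along with the barrier? Every product holds the same ring, and the products differ only in the group on N9. Two of the products come out with a reaction energy for the ethyl member of -78.4 kcal/mol in electronic energy between the separate, relaxed molecules of the two sides at ωB97M-V/def2-TZVP//B3LYP-D3(BJ)/def2-SVP in the gas phase and a reaction energy for the vinyl member of -75.5 kcal/mol in electronic energy between the separate, relaxed molecules of the two sides at ωB97M-V/def2-TZVP//B3LYP-D3(BJ)/def2-SVP in the gas phase. The calculation assigns the next two products a reaction energy for the methoxymethyl member of -77.3 kcal/mol in electronic energy between the separate, relaxed molecules of the two sides at ωB97M-V/def2-TZVP//B3LYP-D3(BJ)/def2-SVP in the gas phase and a reaction energy for the isopropyl member of -77.9 kcal/mol in electronic energy between the separate, relaxed molecules of the two sides at ωB97M-V/def2-TZVP//B3LYP-D3(BJ)/def2-SVP in the gas phase. The remaining two products complete the set with a reaction energy for the allyl member of -78.0 kcal/mol in electronic energy between the separate, relaxed molecules of the two sides at ωB97M-V/def2-TZVP//B3LYP-D3(BJ)/def2-SVP in the gas phase and a reaction energy for the cyanomethyl member of -76.7 kcal/mol in electronic energy between the separate, relaxed molecules of the two sides at ωB97M-V/def2-TZVP//B3LYP-D3(BJ)/def2-SVP in the gas phase. Across the series the barrier in electronic energy above the separated molecules at ωB97M-V/def2-TZVP//B3LYP-D3(BJ)/def2-SVP in the gas phase shows no usable straight-line relation with the reaction energy in electronic energy between the separate, relaxed molecules of the two sides at ωB97M-V/def2-TZVP//B3LYP-D3(BJ)/def2-SVP in the gas phase.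

What does the transition state look like, and how far have the new bonds come there? The bond orders are of Wiberg's kind, in the IAO basis, at B3LYP-D3(BJ)/def2-SVP. The transition state is early in all six members. The two forming bonds have made 23% of their change in bond order on average at the transition state of the methoxymethyl member, and the two forming bonds have made 21% of their change in bond order on average at the transition state of the cyanomethyl member.

How long are the two new bonds at that point? N9-C2 reaches the atom that holds the varied group, and N7-C1 lies at the opposite end of the azide. N7-C1 at the transition state of the ethyl member, 2.23 Å, is longer than N9-C2, 2.17 Å, and N7-C1 at the transition state of the isopropyl member, 2.23 Å, is longer than N9-C2, 2.16 Å. N9-C2 at the transition state of the methoxymethyl member, 2.14 Å, is shorter than N7-C1, 2.21 Å. For two further groups, N9-C2 at the transition state of the vinyl member, 2.21 Å, is longer than N7-C1, 2.17 Å, and N9-C2 at the transition state of the cyanomethyl member, 2.21 Å, and N7-C1, 2.20 Å, are about the same. The allyl transition state has lengths of 2.18 Å for N9-C2 and 2.21 Å for N7-C1 at the transition state of the allyl member.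

How evenly do the two bonds change? Two members reach a synchronicity of 1.00 at the transition state of the cyanomethyl member and a synchronicity of 0.99 at the transition state of the vinyl member. The allyl member stands at a synchronicity of 0.97 at the transition state of the allyl member. The remaining three members record a synchronicity of 0.95 at the transition state of the ethyl member, a synchronicity of 0.95 at the transition state of the methoxymethyl member and a synchronicity of 0.95 at the transition state of the isopropyl member.

Has either bond come further in the methoxymethyl member? N9-C2 and N7-C1 are about equally far along at the transition state of the methoxymethyl member. And in the vinyl member? N7-C1 and N9-C2 are about equally far along at the transition state of the vinyl member.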